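The reaction as drawn, `C[CH2:7][OH:4].C/[N:6]=[CH:5]/c1ccc(F)cc1>>C[CH:7]=[O:4].C[NH:6][CH2:5]c1ccc(F)cc1`, places a methyl group on C7 of ethanol and another methyl group on N6 of the imine, whose carbon C5 carries a para-fluorophenyl ring and one hydrogen. As drawn, from left to right, this step is an uncatalysed transfer of two hydrogens from an alcohol to an imine. In ethanol, C7 carries the methyl group, O4, H7 and one further hydrogen, and O4 carries H4. H4 passes from O4 to N6: the O4-H4 bond breaks and the H4-N6 bond forms. H7 passes from C7 to C5: the H7-C7 bond breaks and the H7-C5 bond forms. C7-O4 rises to a double bond, which makes the alcohol into acetaldehyde. C5-N6 drops to a single bond, which makes the imine into a secondary amine. O4 ends with no hydrogen, and N6, which bears none in the imine, carries the former H4 in the amine. C5 bears two hydrogens in the amine, and C7 bears one in acetaldehyde. H4 and H7 start on adjacent atoms of ethanol and end on adjacent atoms of the amine. The structures are the gas-phase ones throughout, and a solvent model is laid on them in single-point calculations; barriers are heights above the separated molecules; the barriers told here are electronic energies, all at B3LYP-D3(BJ)/def2-SVP. From the gas phase to a conductor-like polarizable continuum model of acetonitrile this step's barrier goes from 19.9 kcal/mol to 20.6 kcal/mol; the shift with the change of medium is +0.7 kcal/mol. With 167 steps of this class counted, the barrier shifts by a median of +1.3 kcal/mol, in eight of ten steps by +0.6 kcal/mol to +1.9 kcal/mol; this step, itself counted, lies within that span. As for a further step of this class, its barrier in the gas phase plus 1.3 kcal/mol stands for the one in the conductor-like model of acetonitrile, plus or minus 0.7 kcal/mol (so far does the span reach from its median); no error of a continuum model is in that margin, only the spread of the shift; more than half of the median shift is margin here (0.7 kcal/mol of 1.3 kcal/mol): the direction carries to a further step, the size much less so. With this step's own numbers the rule reads 19.9 kcal/mol plus 1.3 kcal/mol, or 21.2 kcal/mol; the calculation in the conductor-like model of acetonitrile gives 20.6 kcal/mol, and that leaves 0.6 kcal/mol, inside the margin; had nothing been added, 0.7 kcal/mol would lie between the two. With the geometries unchanged, a better level, ωB97M-V/def2-TZVP, gives this step a gas-phase barrier of 29.8 kcal/mol.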